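Both paths begin from one structure, `CC(=O)C[N+:8]([B-:4](F)(F)[CH2:9][CH:5]=[CH2:7])=[CH2:1]`, and both lead to one product, `CC(=O)C[N:8]([B:4](F)F)[CH2:1][CH2:7][CH:5]=[CH2:9]`. Drawn as a reaction with its labels, the change is `CC(=O)C[N+:8]([B-:4](F)(F)[CH2:9][CH:5]=[CH2:7])=[CH2:1]>>CC(=O)C[N:8]([B:4](F)F)[CH2:1][CH2:7][CH:5]=[CH2:9]`.

In the reactant, N8 bears the positive formal charge and B4 the negative one, and these two atoms are bonded to each other. N8 also carries a double bond to the methylene carbon C1 and a side chain holding a ketone group. B4 holds two fluorines and an allyl group, joined through C9, with C5 in the middle of that group and C7 at its terminal position.

What has to happen is the same on both paths. C7-C1 forms and C9-B4 breaks. C7-C5 drops to a single bond, C5-C9 rises to a double bond, and N8-C1 drops to a single bond. The allyl group thus moves from boron to carbon, and its two ends swap roles: C9 becomes the terminal carbon of the new double bond, and C7 becomes the carbon bonded to C1. The reacting atoms C1, N8, B4, C9, C5 and C7 form a ring of six atoms.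

What, then, tells the two paths apart? Their bonds are the same; the difference lies in the shape of that ring. On the chair path, its six atoms lie at the saddle point roughly as in the chair form of cyclohexane, and on the boat path roughly as in the boat form. How far have the changing bonds come at each saddle point? How high is each barrier above the shared reactant? And in what do the two transition states differ?

Take the chair path. Its saddle point shows lengths of 2.10 Å for C7-C1 and 1.79 Å for C9-B4 at the transition state of the allyl shift over the chair path. How far does that place the two bonds on their way? Bond orders are Wiberg bond orders in the IAO basis, at B3LYP-D3(BJ)/def2-SVP. On that scale, the two forming and breaking bonds have made 34% of their change in bond order on average at the transition state of the allyl shift over the chair path, and the structure has a synchronicity of 0.80 at the transition state of the allyl shift over the chair path.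

Now the boat path, from the same reactant. Its saddle point shows lengths of 2.13 Å for C7-C1 and 1.89 Å for C9-B4 at the transition state of the allyl shift over the boat path. Here the two forming and breaking bonds have made 40% of their change in bond order on average, and the structure has a synchronicity of 0.94 at the transition state of the allyl shift over the boat path.

How high do these two saddle points stand? The setting, unless another is named: electronic energy, ωB97M-V/def2-TZVP//B3LYP-D3(BJ)/def2-SVP, the gas phase, with a barrier measured from the reactant at its lowest located minimum. In the calculation, going from the allyl shift over the chair path to the allyl shift over the boat path raises the barrier in electronic energy above the reactant at its lowest located minimum at ωB97M-V/def2-TZVP//B3LYP-D3(BJ)/def2-SVP in the gas phase by 8.5 kcal/mol, from 8.0 kcal/mol to 16.5 kcal/mol. On these barriers, the allyl shift over the chair path is favoured over the allyl shift over the boat path, of the paths computed. A second pair of barriers comes from the method of the geometries: the barrier in electronic energy above the reactant at its lowest located minimum at B3LYP-D3(BJ)/def2-SVP in the gas phase on the allyl shift over the chair path, 4.4 kcal/mol, is lower than that on the allyl shift over the boat path, 12.6 kcal/mol.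

What energy does each path come to at its product? The reaction energy in electronic energy between the reactant and the product, each at its lowest located minimum at ωB97M-V/def2-TZVP//B3LYP-D3(BJ)/def2-SVP in the gas phase on the allyl shift over the chair path, -25.3 kcal/mol, and that on the allyl shift over the boat path, -24.5 kcal/mol, are about the same.

Where does each saddle point stand along its path? The transition state of the allyl shift over the chair path is early, while the transition state of the allyl shift over the boat path is central. What of the average progress of the two bonds, set side by side? The mean share of their change in bond order that the two forming and breaking bonds have made at the transition state of the allyl shift over the chair path, 34%, is smaller than that at the transition state of the allyl shift over the boat path, 40%. And the synchronicity? The synchronicity at the transition state of the allyl shift over the boat path, 0.94, is larger than that at the transition state of the allyl shift over the chair path, 0.80.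

That leaves the two lengths, one bond at a time. For the forming bond, C7-C1 at the transition state of the allyl shift over the chair path, 2.10 Å, and that bond at the transition state of the allyl shift over the boat path, 2.13 Å, are about the same. For the breaking bond, C9-B4 at the transition state of the allyl shift over the boat path, 1.89 Å, is longer than that bond at the transition state of the allyl shift over the chair path, 1.79 Å.

Does the C9-B4 distance at the transition state go along with the barrier?

In this pair the lower barrier in electronic energy above the reactant at its lowest located minimum at ωB97M-V/def2-TZVP//B3LYP-D3(BJ)/def2-SVP in the gas phase goes with the shorter C9-B4 distance at the transition state.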